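Two new bonds to make in `F[C:1]([CH:6]=[CH2:7])=[CH2:5].Fc1cccc(C[CH:4]=[O:9])c1>>Fc1cccc(C[C@@H:4]2[CH2:5][C:1](F)=[CH:6][CH2:7][O:9]2)c1`: C5-C4 and C7-O9. Nothing has to break outright. C4-O9 drops to a single bond, C5-C1 and C6-C7 each drop to a single bond, and C1-C6 rises to a double bond. Reading the drawing: the diene `[CH2:7]=[CH:6][C:1](=[CH2:5])F` and the carbonyl of `[O:9]=[CH:4]Cc1cccc(F)c1` end up in a six-membered ring of C4, C5, C1, C6, C7 and O9, with the fluorine still on C1 and the methylene carrying the aryl ring on C4.

Now the one change. The second member keeps the same diene and swaps the aldehyde for `[O:9]=[CH:4]Cc1c(F)c(F)c(F)c(F)c1F`: 3-fluorophenyl becomes pentafluorophenyl. The methylene next to C4 stays as it is, and the change sits further off, out on the aryl ring. It touches no atom that gains a bond, and no neighbour of one. Questions to keep in mind: what does the swap do to the barrier? Does it show up at the bond on C4, at the bond on O9, or at the end of the step?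

For the energies, the level is ωB97M-V/def2-TZVP//B3LYP-D3(BJ)/def2-SVP in the gas phase, the energies are given in electronic energy and a barrier is counted from the separated molecules, unless something else is named. Now the barrier: from the 3-fluorophenyl member to the pentafluorophenyl member the barrier in electronic energy above the separated molecules at ωB97M-V/def2-TZVP//B3LYP-D3(BJ)/def2-SVP in the gas phase goes up by 1.5 kcal/mol, from 23.2 kcal/mol to 24.7 kcal/mol.

On to the saddle points. The bond orders are of Wiberg's kind, in the IAO basis and the charges are IAO charges, at B3LYP-D3(BJ)/def2-SVP. In both members the reacting atoms form a ring of six atoms at the transition state, and the shape is exo. Where does each one sit along the path? The transition state is central in both members.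

The methylene with the aryl ring hangs on C4. The next bond to ask about is C5-C4: how long is it in each member? C5-C4 at the transition state of the 3-fluorophenyl member, 2.03 Å, is shorter than that bond at the transition state of the pentafluorophenyl member, 2.07 Å. Then C7-O9, at the other end of the carbonyl, and the charges on the four atoms that take new bonds. The two members are about the same in the C7-O9 distance, the charge on C5, the charge on C7, the charge on C4 and the charge on O9, all at the transition state.

How do the two new bonds stand against each other in the 3-fluorophenyl member? C5-C4 is further along than C7-O9 at the transition state of the 3-fluorophenyl member.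

Where does the step end? In the calculation, the reaction energy in electronic energy between the separate, relaxed molecules of the two sides at ωB97M-V/def2-TZVP//B3LYP-D3(BJ)/def2-SVP in the gas phase for the 3-fluorophenyl member, -28.6 kcal/mol, and that for the pentafluorophenyl member, -28.9 kcal/mol, are about the same.

Last entry for these notes, the pair of barriers once more: the barrier in electronic energy above the separated molecules at B3LYP-D3(BJ)/def2-SVP in the gas phase for the pentafluorophenyl member, 19.2 kcal/mol, is higher than that for the 3-fluorophenyl member, 17.2 kcal/mol.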